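What happens between this nitrone and this nitrile, bond by bond, and what does the barrier of the step come to in two kinds of calculation?

Start with the groups that sit on and next to the reacting atoms, as drawn: `C/[CH:7]=[N+:9](/C)[O-:5].CCN(C)[C:6]#[N:4]>>CCN(C)[C:6]1=[N:4][C@@H:7](C)[N:9](C)[O:5]1`. The step drawn here, read from left to right, is a 1,3-dipolar cycloaddition of a nitrone to a nitrile.

In the nitrone, C7 carries a methyl group and one hydrogen and is double-bonded to N9. N9 carries the second methyl group and a formal positive charge, and it is joined to O5, which holds the formal negative charge. In the nitrile, C6 is triple-bonded to N4, and on its other side C6 is joined to an amino nitrogen that bears one ethyl and one methyl group. N4 carries no substituent and stands at the end of the molecule.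

Now pair the ends. The nitrone offers C7 and O5, and the nitrile offers N4 and C6. The carbon end of the nitrone meets the nitrile nitrogen, and C7-N4 forms. The oxygen end meets the nitrile carbon, and O5-C6 forms. In the same step, C7-N9 drops to a single bond and N4-C6 drops to a double bond. At the saddle point the reacting atoms form a ring of five atoms, running C7, N9, O5, C6, N4.

The product holds a new five-membered ring, closed by C7-N4 and O5-C6, and the formal charges of the nitrone are gone. C6 now bears the amino group, O5 and a double bond to N4. C7 now bears the methyl group, the hydrogen, N4 and N9, and it is a stereocentre as drawn.

Counted from the separated molecules: electronic energies, gas phase, geometries from B3LYP-D3(BJ)/def2-SVP throughout. 12.9 kcal/mol at B3LYP/def2-SVP, 6.0 kcal/mol at B3LYP-D3(BJ)/def2-SVP: this step's barrier moves by -6.9 kcal/mol between the two. The 49 steps of its class computed alike show -6.4 kcal/mol in the median for that change, eight of ten between -7.1 kcal/mol and -5.6 kcal/mol: this step lies inside that span. For a next step of this class computed alike: add the class's median to the barrier at B3LYP/def2-SVP and allow for 0.8 kcal/mol: in eight of ten or more of these steps the sum lay that near the barrier at B3LYP-D3(BJ)/def2-SVP. This step's own sum, 6.5 kcal/mol, misses its barrier at B3LYP-D3(BJ)/def2-SVP by 0.5 kcal/mol: within the allowance; without the median added the miss is 6.9 kcal/mol; this step is one of the 49 steps counted.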